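The drawing `Clc1ccc([N:7]=[N+:6]=[N-:5])cc1.C/[CH:3]=[CH:8]\C=O>>C[C@@H:3]1[N:5]=[N:6][N:7](c2ccc(Cl)cc2)[C@@H:8]1C=O` sets two partners side by side. N7 of the azide carries a para-chlorophenyl ring, and N5 is the terminal atom of the chain N7, N6, N5. C8 of the alkene carries the carbonyl group, and C3 carries a methyl group. The bonds N7-C8 and N5-C3 form, and the product holds a five-membered ring of C3, N5, N6, N7 and C8. As drawn, from left to right, this step is a 1,3-dipolar cycloaddition of an azide to an alkene.

How high is the saddle point between these two ends, and what does that height stand on? Energies are given in electronic energy at ωB97M-V/def2-TZVP//B3LYP-D3(BJ)/def2-SVP in the gas phase and a barrier is counted from the separated molecules, unless something else is named. The calculation gives an 18.6 kcal/mol barrier at ωB97M-V/def2-TZVP//B3LYP-D3(BJ)/def2-SVP in the gas phase, in electronic energy, above the separated molecules.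

What becomes of this figure once zero-point energy enters? The same saddle point then shows a 19.7 kcal/mol barrier at ωB97M-V/def2-TZVP//B3LYP-D3(BJ)/def2-SVP in the gas phase, in electronic energy with zero-point energy, above the separated molecules.

And in enthalpy? Here the step shows a 19.1 kcal/mol barrier at ωB97M-V/def2-TZVP//B3LYP-D3(BJ)/def2-SVP in the gas phase, in enthalpy, above the separated molecules.

What does free energy make of the same saddle point? The step now carries a 32.6 kcal/mol barrier at ωB97M-V/def2-TZVP//B3LYP-D3(BJ)/def2-SVP in the gas phase, in free energy (harmonic, 1 atm), above the separated molecules.

How do the soft vibrations enter? The treatment of low modes after Grimme gives each vibration an entropy between that of a harmonic oscillator and that of a free rotor, the softer vibrations lying closer to the rotor, while zero-point energy and enthalpy stay harmonic. With this treatment the calculation reports a 33.5 kcal/mol barrier at ωB97M-V/def2-TZVP//B3LYP-D3(BJ)/def2-SVP in the gas phase, in free energy (low modes after Grimme, 1 atm), above the separated molecules.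

What does a change of standard state do? The harmonic treatment then arrives at a 30.7 kcal/mol barrier at ωB97M-V/def2-TZVP//B3LYP-D3(BJ)/def2-SVP in the gas phase, in free energy (harmonic, 1 M), above the separated molecules. The treatment after Grimme arrives at a 31.6 kcal/mol barrier at ωB97M-V/def2-TZVP//B3LYP-D3(BJ)/def2-SVP in the gas phase, in free energy (low modes after Grimme, 1 M), above the separated molecules.

From where is all this counted? The two partners also form a complex, and this minimum at the reactant end of the path is a zero of its own. From it the calculation finds a 23.7 kcal/mol barrier at ωB97M-V/def2-TZVP//B3LYP-D3(BJ)/def2-SVP in the gas phase, in electronic energy, above the complex of the two partners. The same starting point also carries a 27.2 kcal/mol barrier at ωB97M-V/def2-TZVP//B3LYP-D3(BJ)/def2-SVP in the gas phase, in free energy (harmonic, 1 atm), above the complex of the two partners.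

How far apart do the two zeros lie at the level of the geometry? Counted from the complex of the two partners the barrier in electronic energy at B3LYP-D3(BJ)/def2-SVP in the gas phase is 6.4 kcal/mol higher than counted from the separated molecules. Keep basis-set superposition in mind: with a double-zeta basis, partners that sit close use each other's basis functions, so the complex and the saddle point both come out a few kcal/mol too low relative to the separated molecules.

Where does the step lead? The step has a reaction energy of -17.3 kcal/mol at B3LYP-D3(BJ)/def2-SVP in the gas phase, in electronic energy, between the minima at the two ends of the path. The path ends with a reaction energy of -23.6 kcal/mol at ωB97M-V/def2-TZVP//B3LYP-D3(BJ)/def2-SVP in the gas phase, in electronic energy, between the minima at the two ends of the path.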